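What can be read off the drawing before any number is asked for? The fluoro member runs as `FC(F)(F)[C:7]([CH:1]=[C:8]=[O:10])=[O:6].FC[CH:2]=[O:5]>>FC[C@H:2]1[O:6][C:7](C(F)(F)F)=[CH:1][C:8](=[O:10])[O:5]1`. The ketene `[O:10]=[C:8]=[CH:1][C:7](=[O:6])C(F)(F)F` is common to both members and carries its trifluoromethyl group on C7. C2, the aldehyde carbon, bears a fluoromethyl group here. The other member starts from `[O:5]=[CH:2]CC(F)F`, and its C2 bears a methylene carrying a difluoromethyl group. The one change stands on the carbon next to C2: a fluorine there gives way to a difluoromethyl group. O6-C2 and C8-O5 are the two new bonds.

What should that change do to the barrier? The forecaster reasoned that the barrier would hang mostly on how willing O5 would be to act as a nucleophile toward C8. The forecaster mistakenly reasoned that the difluoromethyl group, in fact a weaker inductive acceptor than the fluorine it replaces, would withdraw electron density more strongly and would leave O5 a weaker nucleophile. The forecaster expected that to raise the barrier of the difluoromethyl member. On the same mistaken premise, it reasoned that a more electrophilic C2 would offset this only in part. The forecaster expected the fluoro member to have the lower barrier and guessed a size for the gap.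

The level is ωB97M-V/def2-TZVP//B3LYP-D3(BJ)/def2-SVP in the gas phase and the energies are given in electronic energy, unless something else is named; a barrier is counted from the separated molecules. The blind forecast that the fluoro member would have the lower barrier does not hold: the barrier in electronic energy above the separated molecules at ωB97M-V/def2-TZVP//B3LYP-D3(BJ)/def2-SVP in the gas phase for the fluoro member, 2.3 kcal/mol, is higher than that for the difluoromethyl member, 0.3 kcal/mol. On the size, the blind forecast of 1.2 kcal/mol for the gap by which the fluoro member would lie below the other, both barriers taken in electronic energy above the separated molecules at ωB97M-V/def2-TZVP//B3LYP-D3(BJ)/def2-SVP in the gas phase, came out 3.2 kcal/mol too large. How far apart do the two members then stand? The barrier in electronic energy above the separated molecules at ωB97M-V/def2-TZVP//B3LYP-D3(BJ)/def2-SVP in the gas phase of the fluoro member lies 2.0 kcal/mol above that of the difluoromethyl member. How much of this hangs on the energy method? A second reading comes from the method used for the geometries: the barrier in electronic energy above the separated molecules at B3LYP-D3(BJ)/def2-SVP in the gas phase for the fluoro member, -3.6 kcal/mol, is higher than that for the difluoromethyl member, -5.6 kcal/mol.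

What has to be known next is how each transition state is built. The group that changed stands next to C2. The bond to ask about next is O6-C2. In the optimised structures, O6-C2 at the transition state of the fluoro member, 2.23 Å, is shorter than that bond at the transition state of the difluoromethyl member, 2.31 Å. And at the other new bond? C8-O5 at the transition state of the fluoro member, 2.04 Å, is shorter than that bond at the transition state of the difluoromethyl member, 2.09 Å. How do the two distances compare inside each member? O6-C2 at the transition state of the fluoro member, 2.23 Å, is longer than C8-O5, 2.04 Å, and O6-C2 at the transition state of the difluoromethyl member, 2.31 Å, is longer than C8-O5, 2.09 Å.

Lengths are one measure and bond orders another: the bond orders are of Wiberg's kind, in the IAO basis, at B3LYP-D3(BJ)/def2-SVP. How far have the two forming bonds come? The mean share of their change in bond order that the two forming bonds have made at the transition state of the difluoromethyl member, 15%, and that at the transition state of the fluoro member, 19%, are about the same. On the position along the path, the transition state is early in both members. How evenly do the two bonds change? The synchronicity at the transition state of the fluoro member, 0.75, is larger than that at the transition state of the difluoromethyl member, 0.67. And where does the step end? The reaction energy in electronic energy between the separate, relaxed molecules of the two sides at ωB97M-V/def2-TZVP//B3LYP-D3(BJ)/def2-SVP in the gas phase for the difluoromethyl member, -32.3 kcal/mol, and that for the fluoro member, -31.5 kcal/mol, are about the same.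

Does the barrier go along with the O6-C2 distance at the transition state in this pair?

In this pair the lower barrier in electronic energy above the separated molecules at ωB97M-V/def2-TZVP//B3LYP-D3(BJ)/def2-SVP in the gas phase goes with the longer O6-C2 distance at the transition state.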